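I read the bonds off the drawing: `c1coc([C:9]#[CH:4])c1.C[S:5][OH:3]>>C[S@@:5]([C:9](c1ccco1)=[CH2:4])=[O:3]`. C4-H3 forms. C9-S5 forms. O3-H3 breaks. As drawn, C4-C9 goes from triple to double, and O3-S5 goes from single to double. The step drawn here, read from left to right, is a syn addition of a sulfenic acid to an alkyne over five centres, giving the vinyl sulfoxide. Partner A is `[CH:4]#[C:9]c1ccco1`, which bears C4 and C9, and partner B is `C[S:5][OH:3]`, which bears H3, O3 and S5.

Now I look at what sits around the reacting atoms. Partner A carries a five-membered ring with one oxygen. That ring stands on C9. C4 carries a hydrogen of its own, and with H3 it ends as a methylene end. S5 bears a methyl group. So H3 has to leave O3 and reach C4, while S5 joins the ring-bearing carbon, all in the same step. I have three questions to settle. What does the saddle point look like? How high is the climb? Where does the step end?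

I start with geometry. The optimised structure has 1.51 Å for C4-H3 and 2.36 Å for C9-S5 and 1.12 Å for O3-H3 at the transition state. For scale, the path opens with O3-H3 at 0.97 Å at the reactant end of the path.

Lengths alone leave me short of a measure of progress, so I turn to bond orders. Charges are IAO charges and bond orders are Wiberg bond orders in the IAO basis, at B3LYP-D3(BJ)/def2-SVP. I take the moving hydrogen now: O3-H3 stands at 33% of its change in bond order at the transition state, and C4-H3 stands at 32% of its change in bond order. Do O3-H3 and C4-H3 change in step along the path? Along the path O3-H3 and C4-H3 change together. The sulfur-carbon contact comes next: C9-S5 stands at 45% of its change in bond order at the transition state. Where does the saddle point lie between the two ends? On average the three forming and breaking bonds stand at 37% of their change in bond order, and the transition state is early. Is there any intermediate stage to look for? Along the path the bonds change in one stage.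

Which partner gives electrons? Partner B has given up 0.21 e of charge at the transition state, and partner A has taken up 0.21 e of charge at the transition state.

I turn to energies. Unless something else is named, barriers are counted from the complex of the two partners and given in electronic energy with zero-point energy, in the gas phase, at ωB97M-V/def2-TZVP//B3LYP-D3(BJ)/def2-SVP. What does it cost to bend each partner into shape? The electronic distortion energy of partner A at B3LYP-D3(BJ)/def2-SVP in the gas phase, 19.0 kcal/mol, is larger than that of partner B, 13.5 kcal/mol. Against that cost, the calculation has an electronic interaction energy of -27.9 kcal/mol between the two distorted partners at the transition state at B3LYP-D3(BJ)/def2-SVP in the gas phase.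

Now the climb itself. The calculation gives a 14.8 kcal/mol barrier in electronic energy with zero-point energy above the complex of the two partners at ωB97M-V/def2-TZVP//B3LYP-D3(BJ)/def2-SVP in the gas phase.

That leaves the end of the step. Here I arrive at a reaction energy of -24.6 kcal/mol in electronic energy with zero-point energy between the minima at the two ends of the path at ωB97M-V/def2-TZVP//B3LYP-D3(BJ)/def2-SVP in the gas phase.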